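Question: which bonds are new and which are gone across the step drawn here, and between which named atoms? The step is `N=[C:5]=[NH:3].C[C:8](=[O:7])[OH:6]>>C[C:8]([O:7][C:5](=N)[NH2:3])=[O:6]`. The step drawn here, read from left to right, is an addition of a carboxylic acid to a carbodiimide over a ring of six, giving the O-acylisourea. On the left stand two molecules. C5 is the central carbon of the parent carbodiimide, with a double bond to N3, which carries one hydrogen, and a double bond to a second nitrogen, which also carries one hydrogen. The other molecule is acetic acid: C8 bears a methyl group, the carbonyl oxygen O7 and the hydroxyl oxygen O6, and O6 carries H6. On the right stands one molecule, in which O7 links C8 to C5. C5 also carries N3, now an amino nitrogen bearing the former H6, and the imino nitrogen. The new bonds are C5-O7 and N3-H6. O6-H6 is gone, H6 having passed from O6 to N3. N3-C5 drops to a single bond, O7-C8 drops to a single bond, and C8-O6 rises to a double bond. The geometries come from B3LYP-D3(BJ)/def2-SVP and stay the same at both levels; the comparison is of electronic energies in the gas phase; reaction energies are differences between the separate, relaxed molecules of the two sides. For this step the calculation gives a reaction energy of -20.2 kcal/mol at B3LYP-D3(BJ)/def2-SVP and of -14.1 kcal/mol at B3LYP-D3(BJ)/def2-TZVP: the reaction energy shifts by +6.1 kcal/mol. Among the 49 steps counted for this class, the median shift is +6.5 kcal/mol and eight of ten fall between +6.1 kcal/mol and +7.3 kcal/mol; this step, one of those counted, lies at the lower end of that span. For a further step in this class, add 6.5 kcal/mol to its reaction energy at B3LYP-D3(BJ)/def2-SVP to estimate the one at B3LYP-D3(BJ)/def2-TZVP; the margin is 0.8 kcal/mol, that span's farthest reach from its median; the margin tells how well the one level can stand in for the other in this class, not how accurate either is. Worked on this step, -20.2 kcal/mol plus 6.5 kcal/mol makes -13.7 kcal/mol, against -14.1 kcal/mol at B3LYP-D3(BJ)/def2-TZVP, a gap of 0.4 kcal/mol, inside the margin.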